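`C[N:3](C)[C@H:1](N)/[CH:5]=[N:7]\O`

The carbon C1 carries two nitrogen groups, the dimethylamino nitrogen N3 and a free amino group, as well as one hydrogen. Its neighbour C5 bears a hydrogen and is double-bonded to N7, the oxime nitrogen, and N7 carries the hydroxyl group. The reaction is `C[N:3](C)[C@H:1](N)/[CH:5]=[N:7]\O>>C[N:3](C)[C@@H:5]1[N:7](O)[C@H:1]1N`. Reading the two sides against each other, N3 leaves C1 and ends up on C5, while N7 becomes bonded to C1. The product as drawn holds a three-membered ring with the hydroxyl group on its nitrogen and one amine group on each of its carbons. So N3-C5 forms, C1-N7 forms, C1-N3 breaks and C5-N7 drops to a single bond.

From these structures the forecaster reasoned that the free amino group on C1 would assist the loss of N3. It reasoned that the lone pair of N7 would attack C1 and close the ring. Only then would N3 swing over to C5 and collapse the double bond. Ring closure at C1 was expected to come first, and N3-C5 was expected to form in a later phase. The forecaster concluded that the path would run in two stages through one saddle. The forecaster judged a migration of an amine group across a carbon-carbon bond to be intrinsically costly. The forecaster expected a central transition state with the ring partly closed and N3 still short of C5.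

Now the path itself. Throughout, energies are given in electronic energy at B3LYP-D3(BJ)/def2-SVP in the gas phase, unless something else is named, and a barrier is counted from the minimum at the reactant end of the path. Bond orders are Wiberg bond orders in the IAO basis. Where does the transition state lie? The transition state lies at 37% of the stretch of the path in which the bonds change. The blind forecast that the transition state would be central holds: judged by how far the bond changes have come, the transition state is central. Its height comes out as a barrier of 62.8 kcal/mol in electronic energy above the minimum at the reactant end of the path at B3LYP-D3(BJ)/def2-SVP in the gas phase. Beside that figure stands a barrier of 66.2 kcal/mol in electronic energy above the minimum at the reactant end of the path at ωB97M-V/def2-TZVP//B3LYP-D3(BJ)/def2-SVP in the gas phase. On the energy of the saddle point, the blind forecast of 42.0 kcal/mol for the barrier in electronic energy above the minimum at the reactant end of the path at B3LYP-D3(BJ)/def2-SVP in the gas phase came out 20.8 kcal/mol too low. The blind forecast that the path would run in two stages does not hold: the path runs in one stage. Which of N3-C5 and C1-N7 moves sooner along the path? The forecast that C1-N7 would change before N3-C5 along the path does not hold: along the path N3-C5 changes before C1-N7. In numbers, N3-C5 reaches half of its change at 29% of the stretch of the path in which the bonds change, and C1-N7 reaches half of its change at 63% of that stretch. Now the breaking bond: along the path C1-N3 changes before C1-N7.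

Now look at C1-N7 and C1-N3: 50% into the stretch of the path in which the bonds change, the electronic energy at B3LYP-D3(BJ)/def2-SVP in the gas phase stands at 57.8 kcal/mol above the minimum at the reactant end of the path; N3-C5 is 1.49 Å long (bond order 0.87), C1-N7 is 2.31 Å long (0.36), C1-N3 is 2.32 Å long (0.12). Then N7 and C1 again: 100% into that stretch the energy stands at 34.8 kcal/mol; N3-C5 is 1.43 Å long (bond order 1.01), C1-N7 is 1.62 Å long (0.82), C1-N3 is 2.52 Å long (0.03). The point at 100% of that stretch is not the path's end: its energy stands 14.1 kcal/mol above the minimum at the product end of the path. The calculation finds a 20.7 kcal/mol reaction energy in electronic energy between the minima at the two ends of the path at B3LYP-D3(BJ)/def2-SVP in the gas phase.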